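Take the reaction as it is drawn, and keep your eye on the labelled atoms: `CC[CH:1]=[N+:2]=[N-:9].NC(=O)[CH:4]=[CH2:8]>>CC[C@@H:1]1[N:2]=[N:9][C@@H:4](C(N)=O)[CH2:8]1`. What sits on the reacting atoms? On the left you have the diazo compound `CC[CH:1]=[N+:2]=[N-:9]`. Its carbon, C1, carries an ethyl group and one hydrogen, and it is double-bonded to N2. N2 is the central nitrogen, with a formal plus charge. N9 is the terminal nitrogen, with a formal minus charge, and it carries nothing else. Beside it stands the alkene `NC(=O)[CH:4]=[CH2:8]`. C4 carries one hydrogen and an amide group, attached through the carbonyl carbon of that group. C8 is a methylene end, with two hydrogens and no other group. So you can count two substituents at the reacting atoms: the ethyl group on C1 and the amide group on C4.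

The step drawn here, read from left to right, is a 1,3-dipolar cycloaddition of a diazo compound to an alkene.

What has to happen, then? Look at the right-hand side, `CC[C@H:1]1[CH2:8][C@H:4](C(N)=O)[N:9]=[N:2]1`, and find the bonds that were absent on the left. How many are there? Two. C1-C8 forms, joining the diazo carbon to the methylene end, and N9-C4 forms, joining the terminal nitrogen to the carbon that bears the amide group. Both belong to the same step as drawn. Does anything break away? No atom leaves: every atom of the two reactants is still there in the product. What becomes of the old double bonds? C1-N2 drops to a single bond, and C8-C4 drops to a single bond. N2-N9 is drawn as a double bond on both sides of the arrow, and the formal charges on N2 and N9 are absent from the drawn product.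

The two molecules have become one ring of five atoms. Where do the groups end up? The ethyl group stays on C1 and the amide group stays on C4, with the methylene carbon C8 between those two ring carbons. Each of C1 and C4 keeps its one hydrogen and is drawn as a stereocentre. N2 and N9 carry no substituent. At the saddle point of this step, the reacting atoms C1, N2, N9, C4 and C8 form a ring of five atoms, and from there the path was followed down to both ends.

A bond's progress is the share made of its change in Wiberg bond order from end to end of the path; the energies, electronic, in the gas phase, at B3LYP-D3(BJ)/def2-SVP, count from the complex of the two partners. The barrier comes to 10.5 kcal/mol, the reaction energy to -31.5 kcal/mol. The saddle point has C1-C8 at 2.17 Å (bond order 0.37) and N9-C4 at 2.46 Å (bond order 0.21). 29%: so far, on the mean, the two forming bonds have come at the saddle point; over 657 steps of the class, computed alike, the median is 34%, and the middle eight tenths run from 27% to 39%: this step lies inside that span. These steps split at their median reaction energy, -23.3 kcal/mol: the more downhill half has its saddle points at a median of 32%, the other half at 37%: in this class the bonds have come less far at the saddle points of the more downhill steps; this step is of the more downhill half. Beside two other classes computed alike, from the most downhill on, each with its median reaction energy and the median of how far the bonds have come at its saddle points: 149 steps of the kind a 1,3-dipolar cycloaddition of a nitrile imine to an alkyne: -107.9 kcal/mol, 15%; this step's own class, 657 steps: -23.3 kcal/mol, 34%; 210 steps of the kind an electrocyclic ring opening of a cyclobutene: -9.5 kcal/mol, 45%. A next step of this step's class has 7 points to allow for around the class's median: eight of ten or more of its steps keep within that; less far the more downhill that next step is. At the more reliable ωB97M-V/def2-TZVP the median reaction energy for this step's class would be about -31 kcal/mol in place of -23.3 kcal/mol.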